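On seeing the structures, the forecaster thought that nothing here should make the step easy. The reaction as drawn is `CC(N)(C[CH:3](N)[CH3:4])[C:5](O)=[O:8]>>CC(N)(C[C:3](N)=[CH2:4])[CH:5](O)[OH:8]`.

What does the drawing alone settle? C3 carries an amino group and H3, and C4 is a methyl end that carries H4. C5 is the carbon of the acid group, with a hydroxyl group and the carbonyl oxygen O8. A quaternary carbon bearing a methyl and an amino group holds C5, and a methylene links that carbon to C3. Across the arrow, H3 ends on O8 and H4 ends on C5. C3-H3 and C4-H4 break, C5-H4 and O8-H3 form, C3-C4 rises to a double bond, and C5-O8 drops to a single bond. The reacting atoms form a ring of six atoms at the transition state.

What can be reasoned from that much? The forecaster reasoned that two strong carbon-hydrogen bonds would have to break, mistakenly taking both carbons as unactivated, though C3 is activated by its amino group. It reasoned that H4 would arrive at C5 as a hydride, and that the hydroxyl group on C5 should resist this attack. The forecaster argued that the product side should lie uphill, and that the transition state should therefore resemble the product. It concluded that the transition state would be late. It reasoned that the transfer to carbon should be the harder of the two hydrogen transfers. The forecaster guessed one figure for the barrier and one each for C5-H4 and O8-H3.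

What has to be fixed before any height means anything? Unless something else is named, an energy here is an electronic energy at ωB97M-V/def2-TZVP on geometries from B3LYP-D3(BJ)/def2-SVP in the gas phase, and a barrier is counted from the minimum at the reactant end of the path. Is the structure between the two ends a genuine saddle point? The optimised structure has a single imaginary frequency of 1418i cm-1, and the path has a single stage. What separates the two ends? They stand apart by a reaction energy of 19.3 kcal/mol in electronic energy between the minima at the two ends of the path at ωB97M-V/def2-TZVP//B3LYP-D3(BJ)/def2-SVP in the gas phase.

And how high is the climb? The calculation gives a barrier in electronic energy above the minimum at the reactant end of the path at ωB97M-V/def2-TZVP//B3LYP-D3(BJ)/def2-SVP in the gas phase that comes to 98.4 kcal/mol. The blind forecast of 78.0 kcal/mol for the barrier in electronic energy above the minimum at the reactant end of the path at ωB97M-V/def2-TZVP//B3LYP-D3(BJ)/def2-SVP in the gas phase came out 20.4 kcal/mol too low.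

Where does H4 stand at the saddle point? The computed geometry has a C5-H4 distance of 1.51 Å at the transition state. The forecast of 1.40 Å for C5-H4 came out 0.11 Å too short. The end of that transfer comes with a C5-H4 distance of 1.11 Å at the product end of the path.

And H3, on its way to O8? The saddle point has an O8-H3 distance of 1.07 Å at the transition state. The forecast of 1.30 Å for O8-H3 came out 0.23 Å too long. Its endpoint is an O8-H3 distance of 0.97 Å at the product end of the path.

What of the two bonds that break? They start from a C4-H4 distance of 1.10 Å at the reactant end of the path and a C3-H3 distance of 1.11 Å. C4-H4 at the transition state, 1.29 Å, is shorter than C3-H3, 1.69 Å.

Which motions make up the crossing itself? Of the stretching of the four forming and breaking bonds in the imaginary mode, C5-H4 makes up 42%, and of the stretching of the four forming and breaking bonds in the imaginary mode, C4-H4 makes up 29%. Of the stretching of the four forming and breaking bonds in the imaginary mode, C3-H3 makes up 19%, and of the stretching of the four forming and breaking bonds in the imaginary mode, O8-H3 makes up 10%.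

Bond orders and charges need a definition next: charges are IAO charges and bond orders are Wiberg bond orders in the IAO basis, at B3LYP-D3(BJ)/def2-SVP. What happens to the charge on the atoms that receive and deliver? Each atom has to be set beside itself: there is 0.11 e on H3 at the reactant end of the path and 0.29 e on H3 at the transition state. Likewise there is 0.50 e on C5 at the reactant end of the path and 0.36 e on C5 at the transition state.

What of the carbon-carbon and carbon-oxygen bonds whose order changes? The saddle point has C3-C4 with a bond order of 1.29 and C5-O8 with a bond order of 1.17.

How far has each transfer come? C3-H3 stands at 78% of its change in bond order, and C4-H4 stands at 40% of its change in bond order. O8-H3 stands at 76% of its change in bond order, and C5-H4 stands at 38% of its change in bond order. The four forming and breaking bonds have made 58% of their change in bond order on average, with a synchronicity of 0.78 at the transition state. The blind forecast that the transition state would be late does not hold: the saddle point is central.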